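How does this dienylketene close its ring, and what margin do I keep on a further step of its kind?

Start with the groups at the two reacting atoms in `COc1cccc(/[C:4]([CH:3]=[CH2:2])=[CH:5]/[CH:7]=[C:1]=O)c1>>COc1cccc([C:4]2=[CH:3][CH2:2][C:1](=O)[CH:7]=[CH:5]2)c1`. C1 is the central carbon of the ketene: it carries the oxygen through a double bond and is doubly bonded to C7 as well. C2 is the terminal methylene of the vinyl group, with two hydrogens and C3 as its one carbon neighbour. Neither reacting atom bears a substituent beyond these. The aryl group, a phenyl ring with a methoxy group meta to the chain, stands on C4, two atoms along from C2.

As drawn, from left to right, this step is a six-electron ring closure of a dienylketene to a cyclohexa-2,4-dienone.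

Now take the two molecules in turn. The reactant is an open chain of six carbons running C2, C3, C4, C5, C7, C1, capped by the ketene oxygen. The product is a six-membered ring built from those carbons, with a ketone at C1, a methylene at C2 and the aryl group on C4. On the product side C1-C2 forms and closes the ring, and no bond breaks. The double bonds shift along the chain: C3-C2 drops to a single bond, C4-C3 rises to a double bond, C5-C4 drops to a single bond, C7-C5 rises to a double bond, and C1-C7 drops to a single bond. C1 ends up bonded to the oxygen, C2 and C7.

A reaction energy is the difference between the minima at the two ends of the path; the geometries come from B3LYP-D3(BJ)/def2-SVP and stay the same at both levels; the comparison is of electronic energies in the gas phase. The reaction energy of this step is -27.1 kcal/mol at M06-2X/def2-TZVP, -29.0 kcal/mol at ωB97M-V/def2-TZVP; the shift is -1.9 kcal/mol. Within the class, over 67 counted steps, shifts run from -2.4 kcal/mol to -1.8 kcal/mol in eight cases of ten, with a median of -2.0 kcal/mol; among those counted, this step lies inside that span. On a further step of the class, the estimate of the reaction energy at ωB97M-V/def2-TZVP is the value at M06-2X/def2-TZVP less 2.0 kcal/mol, give or take 0.4 kcal/mol (how far the span above reaches from its median); what the margin covers is the shift's spread among the counted steps, not the error of either level. This step by the rule: -27.1 kcal/mol less 2.0 kcal/mol comes to -29.1 kcal/mol, against -29.0 kcal/mol at ωB97M-V/def2-TZVP, a gap of 0.1 kcal/mol, inside the margin.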